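`c1ccc([N+:6](=[CH2:1])[O-:2])cc1.O=C[CH:3]=[CH2:9]>>O=C[C@@H:3]1[CH2:1][N:6](c2ccccc2)[O:2][CH2:9]1`

`c1ccc([N+:6](=[CH2:1])[O-:2])cc1.CO[CH:3]=[CH2:9]>>CO[C@@H:3]1[CH2:1][N:6](c2ccccc2)[O:2][CH2:9]1`

The two reactions shown share their class: either one, taken from left to right as drawn, is a 1,3-dipolar cycloaddition of a nitrone to an alkene.

The single change between the two structures is the group on C3: a formyl group in the formyl member, a methoxy group in the methoxy member. On the left-hand side of each reaction stand two separate molecules. One is the nitrone, in which N6 carries a phenyl group and a positive formal charge, is bonded to O2 with its negative formal charge, and has a double bond to the methylene carbon C1. The other is an alkene with a double bond between C3 and the methylene end C9. The right-hand side of each reaction is one uncharged molecule with a five-membered ring, running C1, N6, O2, C9, C3. It has two bonds that the left-hand side has not: C1-C3 forms, and O2-C9 forms. C1-N6 drops to a single bond, and C3-C9 drops to a single bond; no connection between two atoms is gone. The changed group is bonded directly to C3, on both sides an atom whose bonds change: on the left-hand side C3 is a carbon of the alkene double bond, and on the right-hand side it is the ring atom that joins C1 and C9.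

Right-hand side less left-hand side, taken between the separate, relaxed molecules of the two sides: that is either member's reaction energy; which member has the lower, that is the more negative, reaction energy is said only for differences above 1.0 kcal/mol; the same structures, those optimised at B3LYP-D3(BJ)/def2-SVP, are used at both levels; the four reaction energies are electronic energies, computed for the gas phase.

At B3LYP-D3(BJ)/def2-SVP the reaction energy of the formyl member is -32.6 kcal/mol and that of the methoxy member -31.3 kcal/mol, so that the formyl member lies 1.3 kcal/mol lower.

At B3LYP-D3(BJ)/def2-TZVP the formyl member shows a reaction energy of -25.7 kcal/mol, the methoxy member one of -24.1 kcal/mol, so that the formyl member lies 1.6 kcal/mol lower.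

The difference, the methoxy member's reaction energy less the formyl member's, is itself a reaction energy: that of a formal exchange, the methoxy member's reaction run forwards and the formyl member's run backwards.

The step from B3LYP-D3(BJ)/def2-SVP to B3LYP-D3(BJ)/def2-TZVP changes the reaction energy of the formyl member by +6.9 kcal/mol and that of the methoxy member by +7.2 kcal/mol; the difference between the two changes by 0.3 kcal/mol, from +1.3 kcal/mol to +1.6 kcal/mol.

In this class, where 286 pairs of 353 reactions are counted, by size, reaction energies shift by 7.1 kcal/mol in the median and differences change by 0.6 kcal/mol; eight in ten differences change by no more than 1.1 kcal/mol; of 195 pairs with a lower member at B3LYP-D3(BJ)/def2-SVP, that member is still the lower at B3LYP-D3(BJ)/def2-TZVP in 176, the other one in none, and the call is too close in 19; this pair is part of that count.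

On a further pair from this class, the difference at B3LYP-D3(BJ)/def2-SVP serves as the estimate at B3LYP-D3(BJ)/def2-TZVP, to within 1.1 kcal/mol eight times out of ten; of the 195 ranked pairs the ranking survives in 176; one reaction energy alone shifts by 7.1 kcal/mol in the median, at least double the 0.6 kcal/mol of a difference; the accuracy of either level is not what these counts test.

Held against that rule, this pair's difference changes by 0.3 kcal/mol, within the rule's 1.1 kcal/mol; at B3LYP-D3(BJ)/def2-SVP as at B3LYP-D3(BJ)/def2-TZVP, the lower reaction energy belongs to the formyl member.

How often such an estimate holds was counted on some computed cases of the class; for further cases it may hold less often.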